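`CC(=O)[C@@H:9]([C:4](C)=[O:6])[SiH3:8]>>CC(=O)/[CH:9]=[C:4](\C)[O:6][SiH3:8]`

`C[C:4](=[O:6])[C@@H:9](c1ccncc1)[SiH3:8]>>C/[C:4]([O:6][SiH3:8])=[CH:9]\c1ccncc1`

Each of the two reactions drawn here, read from left to right, is a 1,3-shift of a silyl group from carbon to oxygen.

The single change between the two structures is the group on C9: an acetyl group in the acetyl member, a 4-pyridyl group in the 4-pyridyl member. In both, C9 bears one hydrogen and the silyl group through Si8, and it is bonded to C4, the carbon of a ketone that has a methyl group on C4 and O6 as its oxygen. The acetyl member's reactant is a diketone with the silyl group on the carbon between its two carbonyl groups. The 4-pyridyl member's reactant is a ketone with the silyl group and the ring on the carbon next to its carbonyl group.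

In both reactions Si8-O6 forms and Si8-C9 breaks. C9-C4 rises to a double bond and C4-O6 drops to a single bond. The varied group sits directly on C9, an atom that loses its bond to silicon, and it stands outside the set of reacting atoms C9, C4, O6 and Si8. In the acetyl member the carbonyl of that group stays a ketone. In the 4-pyridyl member the ring stays intact, attached through the carbon opposite its nitrogen. Each product is a silyl enol ether: O6 carries the silyl group, and C9 carries its hydrogen and the unchanged group on the new double bond.

Gaps of 1.0 kcal/mol or less are left uncalled; the barriers are given at B3LYP-D3(BJ)/def2-SVP, in the gas phase, all of them; both kinds of energy are computed on one set of geometries, optimised at B3LYP-D3(BJ)/def2-SVP, with the harmonic frequencies from there; the zero of both barriers is the reactant at its lowest located minimum; 298.15 K and 1 atm, ideal gas, are the conditions of the free energies.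

The barriers in electronic energy are 23.0 kcal/mol for the acetyl member and 26.4 kcal/mol for the 4-pyridyl member; the gap is 3.4 kcal/mol, and the lower barrier is the acetyl member's.

In free energy the barrier is 23.2 kcal/mol for the acetyl member and 27.1 kcal/mol for the 4-pyridyl member; between the two lies a gap of 3.9 kcal/mol, the acetyl member being the lower.

Between electronic energy and free energy the two barriers move by +0.2 kcal/mol (the acetyl member) and +0.7 kcal/mol (the 4-pyridyl member); the gap, the 4-pyridyl member's barrier less the acetyl member's, goes from +3.4 kcal/mol to +3.9 kcal/mol: a move of 0.5 kcal/mol.

Among 196 counted pairs that 185 reactions of the class form, a single barrier moves by a median of 0.4 kcal/mol, the gap of a pair by a median of 0.5 kcal/mol, signs left aside; eight of ten gaps stay within 0.9 kcal/mol; where the gap is called in electronic energy, in 127 pairs, the order holds in free energy in 105, turns in none and is too close to call in 22; the count takes in this pair too.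

For a further pair of this class, the gap in electronic energy stands for the gap in free energy, give or take 0.9 kcal/mol in eight cases of ten; a barrier's own median move, 0.4 kcal/mol, does not exceed a gap's 0.5 kcal/mol; what is counted is what the change of the kind of energy does to a pair's gap, not the error of the harmonic treatment.

Here the gap moves by 0.5 kcal/mol, which is within the allowance of 0.9 kcal/mol; the order of the two holds, with the acetyl member the lower in electronic energy as in free energy.

How often such an estimate holds was counted on some computed cases of the class; for further cases it may hold less often.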